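`C[C@@H](O[Si](C)(C)C)[CH:1]=[O+:8][BH3-:5]`

The reacting carbon C1 carries one hydrogen and is joined to a stereocentre that bears a methyl group and a trimethylsilyloxy group. C1 is drawn double-bonded to O8, and O8 bears a formal positive charge. O8 is also bound to B5, which carries three hydrogens and a formal negative charge; one of those hydrogens is named H5. The step as drawn is `C[C@@H](O[Si](C)(C)C)[CH:1]=[O+:8][BH3-:5]>>C[C@@H](O[Si](C)(C)C)[CH2:1][O:8][BH2:5]`. As drawn, from left to right, this step is a hydride shift from boron to carbon in the Lewis adduct of a borane and a carbonyl compound. The H5-C1 bond forms and the B5-H5 bond breaks, and C1-O8 drops to a single bond. The product is a neutral species in which O8 has a single bond to C1 and B5 keeps two hydrogens.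

The forecaster reasoned that H5 would have to cross to C1 in a tight cyclic geometry and that this geometry would cost energy. The forecaster thought that boron on O8 should make C1 strongly electrophilic. It reasoned that the negative charge on boron should push the hydride out and that the short distance from hydride to C1 should help. The forecaster concluded that these influences would keep the climb within bounds. In the forecaster's view the weak dative boron-oxygen bond and the separated charges of the adduct should give way to a strong covalent boron-oxygen bond in a neutral product. The forecaster argued that this trade and the new carbon-hydrogen bond should make the step strongly downhill.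

The setting, unless another is named: electronic energy, ωB97M-V/def2-TZVP//B3LYP-D3(BJ)/def2-SVP, the gas phase, with a barrier measured from the reactant at its lowest located minimum. The calculation arrives at a barrier that comes to 12.4 kcal/mol in electronic energy above the reactant at its lowest located minimum at ωB97M-V/def2-TZVP//B3LYP-D3(BJ)/def2-SVP in the gas phase. The blind forecast of 12.0 kcal/mol for the barrier in electronic energy above the reactant at its lowest located minimum at ωB97M-V/def2-TZVP//B3LYP-D3(BJ)/def2-SVP in the gas phase lies 0.4 kcal/mol under the calculated value and counts as a hit.

Zero-point energy is the vibrational energy that a molecule retains even at absolute zero. With that term included, the count stands at a barrier that comes to 11.4 kcal/mol in electronic energy with zero-point energy above the reactant at its lowest located minimum at ωB97M-V/def2-TZVP//B3LYP-D3(BJ)/def2-SVP in the gas phase. Enthalpy brings a barrier that comes to 11.1 kcal/mol in enthalpy above the reactant at its lowest located minimum at ωB97M-V/def2-TZVP//B3LYP-D3(BJ)/def2-SVP in the gas phase. Free energy comes next, with a barrier that comes to 11.3 kcal/mol in free energy (harmonic, 1 atm) above the reactant at its lowest located minimum at ωB97M-V/def2-TZVP//B3LYP-D3(BJ)/def2-SVP in the gas phase. A change of standard state gives a barrier that comes to 11.3 kcal/mol in free energy (harmonic, 1 M) above the reactant at its lowest located minimum at ωB97M-V/def2-TZVP//B3LYP-D3(BJ)/def2-SVP in the gas phase. The treatment of low modes gives a barrier that comes to 11.5 kcal/mol in free energy (low modes after Grimme, 1 atm) above the reactant at its lowest located minimum at ωB97M-V/def2-TZVP//B3LYP-D3(BJ)/def2-SVP in the gas phase. The standard state, changed once more, gives a barrier that comes to 11.5 kcal/mol in free energy (low modes after Grimme, 1 M) above the reactant at its lowest located minimum at ωB97M-V/def2-TZVP//B3LYP-D3(BJ)/def2-SVP in the gas phase.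

The count can also start at the path's own end. Here the calculation reports a barrier that comes to 12.9 kcal/mol in electronic energy above the minimum at the reactant end of the path at ωB97M-V/def2-TZVP//B3LYP-D3(BJ)/def2-SVP in the gas phase.

The step leads on to the product. It shows a -39.2 kcal/mol reaction energy in electronic energy between the minima at the two ends of the path at B3LYP-D3(BJ)/def2-SVP in the gas phase. The path has a -39.9 kcal/mol reaction energy in electronic energy between the minima at the two ends of the path at ωB97M-V/def2-TZVP//B3LYP-D3(BJ)/def2-SVP in the gas phase. The calculation adds a -41.7 kcal/mol reaction energy in electronic energy between the reactant and the product, each at its lowest located minimum at ωB97M-V/def2-TZVP//B3LYP-D3(BJ)/def2-SVP in the gas phase. The blind forecast of -40.0 kcal/mol for the reaction energy in electronic energy between the reactant and the product, each at its lowest located minimum at ωB97M-V/def2-TZVP//B3LYP-D3(BJ)/def2-SVP in the gas phase lies 1.7 kcal/mol over the calculated value and counts as a hit.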